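`O=[S:8]1(=O)[CH2:5][CH:6]=[CH:7][CH:10]=[C:4](c2ccc(Br)cc2)[CH2:3]1>>O=[S:8]=O.Brc1ccc([C:4](/[CH:10]=[CH:7]\[CH:6]=[CH2:5])=[CH2:3])cc1`

`CO[C:4]1=[CH:10][CH:7]=[CH:6][CH2:5][S:8](=O)(=O)[CH2:3]1>>CO[C:4](/[CH:10]=[CH:7]\[CH:6]=[CH2:5])=[CH2:3].O=[S:8]=O`

Taken from left to right as drawn, the one reaction is a cheletropic loss of sulfur dioxide from a 2,7-dihydrothiepine 1,1-dioxide to a hexa-1,3,5-triene whose middle double bond is cis along the chain and so is the other.

The 4-bromophenyl member and the methoxy member share one frame: on the left-hand side stands a single seven-membered ring that contains a sulfone, and on the right-hand side stand two molecules, sulfur dioxide and an open-chain triene. Read along the ring, the atoms are S8, C5, C6, C7, C10, C4 and C3, and C3 is bonded back to S8. In both reactions the two bonds C5-S8 and C3-S8 are gone on the right-hand side, where S8 keeps only its two oxygen atoms. C6-C7 and C10-C4 drop to single bonds. C5-C6, C7-C10 and C4-C3 rise to double bonds, and the six carbons form the chain C3, C4, C10, C7, C6, C5, with methylene ends at C3 and C5. The one group that is changed is the substituent on C4: a 4-bromophenyl group, attached through a ring carbon, in the 4-bromophenyl member, and a methoxy group, attached through its oxygen, in the methoxy member. On the left-hand side it sits directly on an atom whose bonds change, a ring carbon between C10 and C3, and next to C3, which is bonded to S8. On the right-hand side it sits on the same atom, an inner carbon of the triene, with C3 as the methylene carbon beside it.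

Only the kind of energy changes; level and medium stay B3LYP-D3(BJ)/def2-SVP and the gas phase; both reaction energies are defined alike: the difference between the separate, relaxed molecules of the two sides, with the left-hand side subtracted; reactants and products keep the structures optimised at B3LYP-D3(BJ)/def2-SVP, where their harmonic frequencies are computed as well; lower means further towards the negative; at 1.0 kcal/mol or less apart, two reaction energies are too close to call; the conditions behind a free energy are an ideal gas at 1 atm for each molecule, and 298.15 K; where one molecule becomes two, vibration is traded for the free motion of a further molecule, and the entropy so gained puts the reaction energy in free energy below the electronic one. For the reaction energy in electronic energy the calculation returns 17.2 kcal/mol for the 4-bromophenyl member and 12.8 kcal/mol for the methoxy member; the difference comes to 4.4 kcal/mol, and the lower value belongs to the methoxy member. In free energy the 4-bromophenyl member shows a reaction energy of -1.3 kcal/mol, the methoxy member one of -5.0 kcal/mol; the difference comes to 3.7 kcal/mol, and the lower value belongs to the methoxy member. Run the methoxy member's reaction forwards and the 4-bromophenyl member's backwards, on paper: the energy of that exchange is the methoxy member's reaction energy less the 4-bromophenyl member's. The 4-bromophenyl member's reaction energy shifts by -18.5 kcal/mol between electronic energy and free energy; the methoxy member's shifts by -17.8 kcal/mol; the difference reads -4.4 kcal/mol in electronic energy and -3.7 kcal/mol in free energy and so changes by 0.7 kcal/mol. For 128 pairs from 92 reactions of the class, a pair's difference changes by a median of 0.3 kcal/mol, against 17.9 kcal/mol for a reaction energy alone, both as sizes; in eight pairs out of ten the change is 0.7 kcal/mol or less; a lower member can be named in electronic energy in 82 pairs: in free energy the same member is lower in 75, the other in none, and the call is too close in 7; this pair is part of that count. Looking ahead to the next pair of this class, carry the difference in electronic energy over unchanged; eight times out of ten the difference in free energy lies within 0.7 kcal/mol of that; in 75 of the 82 ranked pairs the lower member stays the same; for a single reaction energy the median shift is 17.9 kcal/mol, two times the difference's 0.3 kcal/mol or more; what is measured is the change of the kind of energy, not the error of the harmonic treatment. The rule, applied to this pair, misses by 0.7 kcal/mol, within the 0.7 kcal/mol allowed; the methoxy member stays the lower member, in electronic energy and in free energy.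

How often such an estimate holds was counted on some computed cases of the class; for further cases it may hold less often.

With the geometries unchanged, a better level, ωB97M-V/def2-TZVP, gives electronic reaction energies of +23.4 kcal/mol for the 4-bromophenyl member and +21.4 kcal/mol for the methoxy member. In free energy that makes +4.9 kcal/mol for the 4-bromophenyl member and +3.6 kcal/mol for the methoxy member, which is uphill, not downhill.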